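Side by side, the two drawings differ at one spot. The same partner, `[CH2:9]=[CH:6]C(N)=O`, meets `[CH2:1]=[CH:8][C:4](=[CH2:3])F` in the fluoro member and `[CH2:1]=[CH:8][C:4](=[CH2:3])CC` in the ethyl member. The amide group sits on C6, and the varied group sits on C4, an inner carbon of the diene. Two bonds form, C1-C9 and C3-C6, and the product carries a ring of six atoms. C4 is at the end of neither new bond, but it is joined directly to C3, a methylene end of the diene. The changed group therefore sits next to an atom that gains a bond, and that bond goes to the carbon carrying the amide. In the drawn product, C8-C4 rises to a double bond, while C4-C3, C1-C8 and C9-C6 each drop to a single bond.

From the structures alone, the forecaster reasoned that the ethyl group would act as a mild donor. It expected that group to raise the occupied frontier orbital of the diene and narrow the gap to the acceptor orbital of the amide partner. The forecaster also pictured the ethyl group adding weak attractive contacts near the amide. Fluorine was expected to pull electron density strongly through the single bonds and return only a little through the pi system. The forecaster inferred that this would widen the gap and leave C3 less nucleophilic. It concluded that the ethyl member would have the lower barrier and that fluorine would add a clear amount.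

What follows is electronic energy at ωB97M-V/def2-TZVP on geometries from B3LYP-D3(BJ)/def2-SVP in the gas phase wherever nothing else is named, with each barrier counted from the separated molecules. The members are compared by their endo transition states, and the exo ones are left out. The blind forecast that the ethyl member would have the lower barrier holds: the barrier in electronic energy above the separated molecules at ωB97M-V/def2-TZVP//B3LYP-D3(BJ)/def2-SVP in the gas phase for the ethyl member, 17.1 kcal/mol, is lower than that for the fluoro member, 19.2 kcal/mol. Now the margin. The blind forecast of 2.0 kcal/mol for the gap by which the ethyl member would lie below the other, both barriers taken in electronic energy above the separated molecules at ωB97M-V/def2-TZVP//B3LYP-D3(BJ)/def2-SVP in the gas phase, came out 0.1 kcal/mol too small, which counts as a hit. The barrier in electronic energy above the separated molecules at ωB97M-V/def2-TZVP//B3LYP-D3(BJ)/def2-SVP in the gas phase of the fluoro member lies 2.1 kcal/mol above that of the ethyl member.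

Next come the transition states, and the bond to ask about is C3-C6, beside the changed group, with C1-C9 as its partner. In the optimised fluoro structure, C1-C9 at the transition state of the fluoro member, 2.12 Å, is shorter than C3-C6, 2.41 Å. In the optimised ethyl structure, C3-C6 at the transition state of the ethyl member, 2.40 Å, is longer than C1-C9, 2.12 Å.

The bond orders are of Wiberg's kind, in the IAO basis, at B3LYP-D3(BJ)/def2-SVP. Across both structures, the two members are about the same in the C1-C9 distance, the C3-C6 distance, the mean share of their change in bond order that the two forming bonds have made and the synchronicity, all at the transition state. Along the path, the transition state is early in both members.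

At the product end of the step, the reaction energy in electronic energy between the separate, relaxed molecules of the two sides at ωB97M-V/def2-TZVP//B3LYP-D3(BJ)/def2-SVP in the gas phase for the ethyl member, -47.6 kcal/mol, and that for the fluoro member, -47.2 kcal/mol, are about the same. For a second reading of the pair, the barrier in electronic energy above the separated molecules at B3LYP-D3(BJ)/def2-SVP in the gas phase for the ethyl member, 10.0 kcal/mol, is lower than that for the fluoro member, 12.4 kcal/mol.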